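The forecaster could see two drawn reactants, one drawn product, the bonds that change and the method to be used. It could see no energy, no distance and no geometry of the saddle point.

The reactants are `CON` and `C=NNN`, and the product is `CN(CON)NN`; with labels the step is `N[O:5][CH3:4].NN[N:2]=[CH2:6]>>NN[N:2]([CH2:6][O:5]N)[CH3:4]`. In the reactants the methyl carbon C4 is bonded to O5, which also carries an amino group. N2 is doubly bonded to the methylene carbon C6 and carries a hydrazinyl group. In the product C4 is bonded to N2, and O5 is bonded to C6. Read off the drawings, C4-N2 forms, O5-C6 forms and C4-O5 breaks, while C6-N2 drops to a single bond. The four atoms C4, O5, C6 and N2 make up a ring of four at the transition state.

The forecaster reasoned that a methyl group caught between oxygen and nitrogen in a ring this tight would be bonded only weakly to both. It thought that an alkyl group should be a poorer migrator than hydrogen, since its bonding orbital was thought to be too directional to bridge well. The forecaster argued that the amino group on O5 would make the oxygen a somewhat better leaving group. It reasoned that the hydrazinyl group would make N2 readier to take the methyl carbon, and that C6 would be readier to accept the oxygen, though this last premise is probably mistaken, since π donation from that group makes C6 less electrophilic. These supposed helps were expected to trim the cost, but the forecaster judged that the four-centre arrangement would decide the barrier. On position, the forecaster thought that methyl transfers between heteroatoms should be fairly symmetric, so it expected a central transition state. Both partial bonds to C4 were expected to be stretched beyond normal lengths, and the forecaster pictured the one to nitrogen as the longer of the two.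

Now the geometry. The calculated saddle point shows 2.41 Å for C4-N2 and 1.63 Å for O5-C6 and 2.02 Å for C4-O5 at the transition state. A word on terms: by bond order is meant the Wiberg bond order in the IAO basis, by charge the IAO charge, at B3LYP-D3(BJ)/def2-SVP on the data set's geometries. The calculation gives a bond order of 0.39 for C4-N2 at the transition state, a bond order of 0.41 for C4-O5 and a bond order of 0.64 for O5-C6. The former double bond shows a bond order of 1.30 for C6-N2. On how far the two bonds to the methyl carbon have changed: C4-N2 has made 39% of its change in bond order, and C4-O5 has made 59% of its change in bond order. For the carbon-oxygen bond that closes the ring, O5-C6 has made 70% of its change in bond order. Over the set, on average the three forming and breaking bonds stand at 56% of their change in bond order.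

Next the energies, and the convention for them: unless something else is named, an energy here is an electronic energy at B3LYP-D3/TZVP in the gas phase, and a barrier is counted from the separate reactants, each as the data set optimised it on its own. The saddle point and the energies, at B3LYP-D3/TZVP, come from the RGD1 data set, which assigned the saddle point to this reaction with a trained classifier and reports no path followed from it at a DFT level; ours, on the data set's geometries, are the bond orders and charges, at B3LYP-D3(BJ)/def2-SVP. The calculation gives a 64.6 kcal/mol barrier in electronic energy at B3LYP-D3/TZVP in the gas phase (above the separate reactants, each as the data set optimised it on its own). For the balance between the two sides it gives a reaction energy in electronic energy at B3LYP-D3/TZVP in the gas phase (between the molecules of the two sides, each as the data set optimised it on its own) that comes to -16.7 kcal/mol. The way back carries a reverse barrier of 81.3 kcal/mol in electronic energy at B3LYP-D3/TZVP in the gas phase (above the product as the data set optimised it on its own).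

That leaves the verdicts, item by item. On the height of the barrier: the blind forecast of 42.0 kcal/mol for the barrier in electronic energy at B3LYP-D3/TZVP in the gas phase (above the separate reactants, each as the data set optimised it on its own) was 22.6 kcal/mol too low. On the position of the saddle point: the blind forecast that the transition state would be central holds: the saddle point is central. On the bond from the methyl carbon to nitrogen: the blind forecast of 2.15 Å for C4-N2 at the transition state was 0.26 Å too short. On the bond from the methyl carbon to oxygen: the forecast of 1.95 Å for C4-O5 was 0.07 Å too short, which counts as a hit.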